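`C[N:9]=[N+:1]=[N-:2].CC(C)OC[C:3]#[CH:4]`

The bonds to be made are N9-C4 and N2-C3, and none has to be broken, as the labels of `C[N:9]=[N+:1]=[N-:2].CC(C)OC[C:3]#[CH:4]>>CC(C)OC[c:3]1[n:2][n:1][n:9](C)[cH:4]1` show. As drawn, from left to right, this step is a 1,3-dipolar cycloaddition of an azide to an alkyne.

What are the two molecules? The azide `C[N:9]=[N+:1]=[N-:2]` is a chain of three nitrogens. N9 carries a methyl group and is double-bonded to N1, which bears the formal positive charge; N1 is double-bonded to the terminal N2, which bears the formal negative charge. The alkyne `[CH:4]#[C:3]COC(C)C` has a triple bond between C3 and C4. C4 is the terminal carbon and carries one hydrogen. C3 carries a methylene group, linked through an ether oxygen to an isopropyl group.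

Which end meets which? N9, the nitrogen with the methyl group, bonds to C4, the carbon with the hydrogen. N2 bonds to C3, the carbon with the side chain.

What does the product look like? In `CC(C)OC[c:3]1[cH:4][n:9](C)[n:1][n:2]1` the new bonds close a five-membered ring of C3, N2, N1, N9 and C4. N9-N1 and N1-N2, drawn double in the azide, are ring bonds here, and so is C4-C3, drawn triple in the alkyne.

The zero of every barrier is the separated molecules; barriers are told in electronic energy, at B3LYP-D3(BJ)/def2-SVP; every structure stays as optimised in the gas phase; a solvent model changes the energy alone. For this step a barrier of 14.5 kcal/mol in a conductor-like polarizable continuum model of acetonitrile stands beside one of 13.3 kcal/mol in the SMD (solvation model based on density) continuum model of acetonitrile, a shift of -1.2 kcal/mol with the change of model. Taking the 465 counted steps of the class together, this change of model moves the barrier by -1.1 kcal/mol in the median; -1.3 kcal/mol to -0.8 kcal/mol covers eight of ten steps; this step is one of the counted; it lies within that span. If a further step of this class is in question, take 1.1 kcal/mol off the value in the conductor-like model of acetonitrile, and the result estimates that step's barrier in the SMD model of acetonitrile, in most cases within 0.3 kcal/mol (so far does the span reach from its median); no error of a continuum model is in that margin, only the spread of the shift. This step's barrier by the rule is 14.5 kcal/mol less 1.1 kcal/mol, which is 13.4 kcal/mol; computed in the SMD model of acetonitrile, the barrier is 13.3 kcal/mol, a distance of 0.1 kcal/mol, inside the margin; the barrier in the conductor-like model of acetonitrile, left as it is, lies 1.2 kcal/mol from the value computed in the SMD model of acetonitrile.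

How often such an estimate holds was counted on some computed cases of the class; for further cases it may hold less often.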